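Start with `C[Si](C)(C)C[C@@:8]1(F)[CH:7]=[CH:5][C:2]1=O` and with what sits on the ring carbons. C8 carries a fluorine and a trimethylsilylmethyl group, and its two remaining bonds run to the ring neighbours C2 and C7. These are four different groups on one carbon, and the structure is drawn with a defined stereocentre at C8. Next to it stands C2, the ketone carbon, which bears the oxygen and no hydrogen. C5 and C7 are the two alkene carbons, and each bears one hydrogen and no other substituent. C2, C5, C7 and C8 make up a four-membered ring, with C5 joined to the ketone carbon and C7 joined to C8.

With the reacting atoms labelled, the step is drawn as `C[Si](C)(C)C[C@@:8]1(F)[CH:7]=[CH:5][C:2]1=O>>C[Si](C)(C)C/[C:8](F)=[CH:7]/[CH:5]=[C:2]=O`.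

The step drawn here, read from left to right, is an electrocyclic ring opening of a cyclobutenone to a vinylketene.

One bond breaks: C2-C8, the ring bond between the ketone carbon and the carbon that bears the fluorine. No bond forms between atoms that were apart. C5-C7 drops to a single bond. C2-C5 rises to a double bond, and C7-C8 rises to a double bond. The carbon-oxygen bond is drawn as a double bond on both sides of the arrow.

The product `C[Si](C)(C)C/[C:8](F)=[CH:7]/[CH:5]=[C:2]=O` is an open chain with a ketene end. C2 now bears the oxygen and C5, with a double bond to each. C8 keeps its fluorine and its trimethylsilylmethyl group, and its stereocentre is gone. As drawn, the fluorine and C5 stand on the same side of the new C7-C8 double bond, and the trimethylsilylmethyl group stands on the opposite side.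

Both barriers count from the minimum at the reactant end of the path, at B3LYP-D3(BJ)/def2-SVP in the gas phase, with geometries and harmonic frequencies of that level; in this class one molecule passes through the saddle point.

Vibrations keep half a quantum each even at absolute zero: the zero-point energy; its change on the way to the saddle point goes into the barrier.

The barrier goes from 31.8 kcal/mol in electronic energy to 29.9 kcal/mol with zero-point energy: by -1.9 kcal/mol.

In the 96 reactions counted for this class the median correction is -1.6 kcal/mol, four in five from -1.8 kcal/mol to -1.4 kcal/mol.

Taking 1.6 kcal/mol off the electronic barrier of each of these reactions gave the one with zero-point energy to within 0.2 kcal/mol in at least four cases in five: the margin to keep.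

31.8 kcal/mol less 1.6 kcal/mol leaves 30.2 kcal/mol; computed: 29.9 kcal/mol; the gap, 0.3 kcal/mol, lies outside the margin.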